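Student: When somebody quotes "the barrier" for acetate displacing bromide from this benzylic bromide, which number is meant?

Tutor: Let us begin with the drawing. In `N#Cc1ccc([CH2:2][Br:9])cc1` the carbon C2 is a methylene group that carries the bromine Br9 and sits directly on a benzene ring; a cyano group stands on the ring opposite to it. In `C[C:1](=O)[O-:6]` the oxygen O6 bears the formal negative charge and is joined to the carboxyl carbon C1. On the product side we have `C[C:1](=O)[O:6][CH2:2]c1ccc(C#N)cc1` and `[Br-:9]`. Reading one side against the other, O6-C2 forms and C2-Br9 breaks, and the negative charge ends on the bromine.

Before any number, here is what a forecaster who saw only the structures made of it. The forecaster reasoned that the ring next to C2 should steady the transition state of such a displacement. It expected the cyano group to leave the barrier close to that of the plain benzylic bromide, perhaps a little under it. The forecaster judged acetate to be a rather weak nucleophile with a spread-out charge, and it thought that the polar medium would settle the anion and so push the barrier up. For the reaction energy, the forecaster argued that a stronger carbon-oxygen bond would replace a weaker carbon-bromine bond, and that the bromide ion should be well held by the medium. It thought that giving up the spread of charge in the carboxylate would take back a part of that gain.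

Now a convention is needed: what follows is electronic energy at ωB97M-V/def2-TZVP on geometries from B3LYP-D3(BJ)/ma-def2-SVP (with p functions on hydrogen) in a conductor-like polarizable continuum model of acetonitrile wherever nothing else is named, with each barrier counted from the complex of the two partners; the geometries were optimised in that medium too. For the saddle point of this step the calculation finds a 13.6 kcal/mol barrier in electronic energy above the complex of the two partners at ωB97M-V/def2-TZVP//B3LYP-D3(BJ)/ma-def2-SVP (with p functions on hydrogen) in a conductor-like polarizable continuum model of acetonitrile. On the height of the climb, the blind forecast of 17.0 kcal/mol for the barrier in electronic energy above the complex of the two partners at ωB97M-V/def2-TZVP//B3LYP-D3(BJ)/ma-def2-SVP (with p functions on hydrogen) in a conductor-like polarizable continuum model of acetonitrile came out 3.4 kcal/mol too high. The path ends at a -23.0 kcal/mol reaction energy in electronic energy between the minima at the two ends of the path at ωB97M-V/def2-TZVP//B3LYP-D3(BJ)/ma-def2-SVP (with p functions on hydrogen) in a conductor-like polarizable continuum model of acetonitrile. The blind forecast of -15.0 kcal/mol for the reaction energy in electronic energy between the minima at the two ends of the path at ωB97M-V/def2-TZVP//B3LYP-D3(BJ)/ma-def2-SVP (with p functions on hydrogen) in a conductor-like polarizable continuum model of acetonitrile came out 8.0 kcal/mol too high.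

That is one answer to your question, and the same saddle point has others. Walk through the kinds of energy in turn. With the vibrations' zero-point share included, the step has a 13.2 kcal/mol barrier in electronic energy with zero-point energy above the complex of the two partners at ωB97M-V/def2-TZVP//B3LYP-D3(BJ)/ma-def2-SVP (with p functions on hydrogen) in a conductor-like polarizable continuum model of acetonitrile. The thermal terms then lead to a 12.8 kcal/mol barrier in enthalpy above the complex of the two partners at ωB97M-V/def2-TZVP//B3LYP-D3(BJ)/ma-def2-SVP (with p functions on hydrogen) in a conductor-like polarizable continuum model of acetonitrile.

The free energy of activation is the difference in free energy between the transition state and the starting point chosen for it. Treated harmonically, this comes out as a 14.8 kcal/mol barrier in free energy (harmonic, 1 atm) above the complex of the two partners at ωB97M-V/def2-TZVP//B3LYP-D3(BJ)/ma-def2-SVP (with p functions on hydrogen) in a conductor-like polarizable continuum model of acetonitrile. With the softest vibrations handled separately, the same step shows a 13.9 kcal/mol barrier in free energy (low modes after Grimme, 1 atm) above the complex of the two partners at ωB97M-V/def2-TZVP//B3LYP-D3(BJ)/ma-def2-SVP (with p functions on hydrogen) in a conductor-like polarizable continuum model of acetonitrile. At the other standard state one reads a 13.9 kcal/mol barrier in free energy (low modes after Grimme, 1 M) above the complex of the two partners at ωB97M-V/def2-TZVP//B3LYP-D3(BJ)/ma-def2-SVP (with p functions on hydrogen) in a conductor-like polarizable continuum model of acetonitrile.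

Last comes the choice of method on unchanged geometries: with the saddle point and the minima on both sides kept as optimised at B3LYP-D3(BJ)/ma-def2-SVP (with p functions on hydrogen), the barrier in electronic energy above the complex of the two partners in a conductor-like polarizable continuum model of acetonitrile comes to 10.0 kcal/mol at B3LYP-D3(BJ)/ma-def2-SVP (with p functions on hydrogen), 8.7 kcal/mol at B3LYP-D3(BJ)/def2-TZVP, 14.9 kcal/mol at ωB97X-D/def2-TZVP and 13.6 kcal/mol at ωB97M-V/def2-TZVP.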